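Start with what you can read off the drawing: `CCCc1cccc[c:4]1[O:8][C:2](C)=[S:7]>>CCCc1cccc[c:4]1[S:7][C:2](C)=[O:8]`. On the left, O8 links two carbons. One is C4, a carbon of the benzene ring, and the ring carbon beside C4 carries a propyl group. The other is C2, which carries a methyl group and a double bond to S7. And on the right? C4 is now bonded to S7, while C2 still has its methyl group and is now double-bonded to O8.

Which bonds have to change? C4-S7 forms and C4-O8 breaks. O8-C2 rises to a double bond, and C2-S7 drops to a single bond. As drawn, from left to right, this step is a 1,3 shift of an aryl group from oxygen to sulfur in O-aryl thiono compounds.

What is still open? How high is the barrier for this step, and how far does that number differ from one level of theory to another? The saddle point and the minima on both sides were optimised at B3LYP-D3(BJ)/def2-SVP. Every other level you meet in this case is a single point on those optimised structures. One convention for what comes: energies are given in electronic energy at B3LYP-D3(BJ)/def2-SVP in the gas phase and a barrier is counted from the reactant at its lowest located minimum, unless something else is named.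

What does changing the level do to the barrier? Take M06-2X/6-31G(d) as your first single point. Set against B3LYP-D3(BJ)/def2-SVP, M06-2X/6-31G(d)//B3LYP-D3(BJ)/def2-SVP raises the barrier, counted from the reactant at its lowest located minimum, by 6.4 kcal/mol; both barriers are in electronic energy in the gas phase. And the second single point, PBE0-D3(BJ)/def2-SVP? Set against B3LYP-D3(BJ)/def2-SVP, PBE0-D3(BJ)/def2-SVP//B3LYP-D3(BJ)/def2-SVP raises the barrier, counted from the reactant at its lowest located minimum, by 1.2 kcal/mol; both barriers are in electronic energy in the gas phase.

Now for the heights themselves, in the same order, beginning with the level of the optimisation. There the step has a barrier that comes to 42.0 kcal/mol above the reactant at its lowest located minimum, in electronic energy at B3LYP-D3(BJ)/def2-SVP in the gas phase. With your first single point, you read a barrier that comes to 48.4 kcal/mol above the reactant at its lowest located minimum, in electronic energy at M06-2X/6-31G(d)//B3LYP-D3(BJ)/def2-SVP in the gas phase. The second single point gives the step a barrier that comes to 43.2 kcal/mol above the reactant at its lowest located minimum, in electronic energy at PBE0-D3(BJ)/def2-SVP//B3LYP-D3(BJ)/def2-SVP in the gas phase.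

Now turn to the two ends of the path. Where does the product lie relative to the reactant, level by level? For the optimised structures, the calculation finds a -10.2 kcal/mol reaction energy between the reactant and the product, each at its lowest located minimum, in electronic energy at B3LYP-D3(BJ)/def2-SVP in the gas phase. The first single point brings a -7.8 kcal/mol reaction energy between the reactant and the product, each at its lowest located minimum, in electronic energy at M06-2X/6-31G(d)//B3LYP-D3(BJ)/def2-SVP in the gas phase. From the second, you have a -10.5 kcal/mol reaction energy between the reactant and the product, each at its lowest located minimum, in electronic energy at PBE0-D3(BJ)/def2-SVP//B3LYP-D3(BJ)/def2-SVP in the gas phase.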